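`CC(=O)c1ccc(/[C:3](=[CH:1]/[CH:6]=[CH2:4])[CH:7]=[CH2:2])cc1>>CC(=O)c1ccc([C:3]2=[CH:7][CH2:2][CH2:4][CH:6]=[CH:1]2)cc1`

`C[Si](C)(C)C/[C:3](=[CH:1]/[CH:6]=[CH2:4])[CH:7]=[CH2:2]>>C[Si](C)(C)C[C:3]1=[CH:7][CH2:2][CH2:4][CH:6]=[CH:1]1`

The two reactions drawn here belong to one class: read from left to right, each is a 6 pi electrocyclic ring closure.

The two structures differ in one group, the one on C3: a 4-acetylphenyl group in the 4-acetylphenyl member, a (trimethylsilyl)methyl group in the (trimethylsilyl)methyl member. Each reactant is an open conjugated triene, a chain of six carbons running C4, C6, C1, C3, C7, C2. In the 4-acetylphenyl member, C3 is bonded to a benzene ring, and the acetyl group stands on the ring carbon opposite that point of attachment. In the (trimethylsilyl)methyl member, C3 is bonded to a methylene carbon, which carries a silicon atom with three methyl groups. In both reactions the two chain ends join: C4-C2 forms and closes the ring, and no bond breaks. C4-C6 drops to a single bond, C1-C3 drops to a single bond, C7-C2 drops to a single bond, C6-C1 rises to a double bond and C3-C7 rises to a double bond. The changed group therefore sits on an interior atom of the chain. C3 keeps C1 and C7 as neighbours and takes on no new partner, yet both of its chain bonds change order. It lies two bonds from C2 and three bonds from C4. Each product is a cyclohexadiene, a six-membered carbon ring with two double bonds, and the group stays attached to a doubly bonded ring carbon.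

Every barrier below is an electronic energy at B3LYP-D3(BJ)/def2-SVP; the zero of both barriers is the reactant at its lowest located minimum; no structure is optimised anew in the solvent model: the geometries are the gas-phase ones; which barrier is the lower is said only for gaps over 1.0 kcal/mol.

The barriers in the gas phase are 26.6 kcal/mol for the 4-acetylphenyl member and 28.1 kcal/mol for the (trimethylsilyl)methyl member, a gap of 1.5 kcal/mol with the 4-acetylphenyl member as the lower.

For the 4-acetylphenyl member the barrier in a conductor-like polarizable continuum model of acetonitrile is 26.5 kcal/mol, for the (trimethylsilyl)methyl member it is 28.5 kcal/mol: the two lie 2.0 kcal/mol apart, and the 4-acetylphenyl member has the lower barrier.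

The 4-acetylphenyl member's barrier moves by -0.1 kcal/mol from the gas phase to the conductor-like model of acetonitrile, the (trimethylsilyl)methyl member's by +0.4 kcal/mol; taken as the (trimethylsilyl)methyl member's barrier less the 4-acetylphenyl member's, the gap is +1.5 kcal/mol in the gas phase and +2.0 kcal/mol in the conductor-like model of acetonitrile, a move of 0.5 kcal/mol.

Among 146 counted pairs that 97 reactions of the class form, a barrier's move has a median size of 0.2 kcal/mol, a gap's move one of 0.2 kcal/mol, and eight of ten gaps move by no more than 0.5 kcal/mol; of the 92 pairs whose gap is called in the gas phase, the order in the conductor-like model of acetonitrile is the same in 81, the reverse in none and too close to call in 11; this pair is one of those counted.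

Should a further pair of this class come up, the estimate of the gap in the conductor-like model of acetonitrile is the gap in the gas phase, to within 0.5 kcal/mol in eight cases of ten; the barriers themselves move no further in this class: 0.2 kcal/mol in the median against 0.2 kcal/mol; none of these numbers says how accurate the continuum model is.

The gap of this pair moves by 0.5 kcal/mol, which lies within the 0.5 kcal/mol that covers eight cases of ten; the order of the two holds, with the 4-acetylphenyl member the lower in the gas phase as in the conductor-like model of acetonitrile.

How often such an estimate holds was counted on some computed cases of the class; for further cases it may hold less often.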